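What has to happen in `N/[CH:4]=[C:8](/N)C[C:2](=O)[OH:5]>>N[CH:4]([OH:5])[C:8]1(N)C[C:2]1=O`, and what can you tell me about the barrier of this step?

Let us take it slowly. C2-C8 and C4-O5 are the two bonds to be made, and C2-O5 is the bond to be broken. In this step a carbon-carbon bond forms, a carbon-oxygen bond forms, a carbon-oxygen bond breaks and a carbon-carbon double bond becomes a single bond; the steps of its class, steps that start from one molecule, taken from a public data set and computed anew, all share this pattern of bonds between the same elements. The sorting looks at the changing bonds and at which of them share an atom, at nothing beyond in the molecule; the members hold up to 10 non-hydrogen atoms.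

Now look at the reactant. It is a carboxylic acid built on an open chain of four carbons. C2 is the acid carbon: it carries the carbonyl oxygen and the hydroxyl oxygen O5, and its third neighbour is a methylene carbon. That methylene carbon is joined to C8. C8 carries an amino group and is doubly bonded to C4, which carries the second amino group and one hydrogen. In this step C8-C4 drops to a single bond. At the saddle point the reacting atoms C2, C8, C4 and O5 form a ring of four atoms. The product is a cyclopropanone: C2, C8 and the methylene carbon make a three-membered ring, with C2 as its ketone carbon. C8 bears its amino group and C4 outside the ring, and C4 now bears an amino group, the hydroxyl oxygen O5 and one hydrogen.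

Counted from the minimum at the reactant end of the path: electronic energies, gas phase, geometries from B3LYP-D3(BJ)/def2-SVP throughout. This step's barrier reads 78.8 kcal/mol at B3LYP/def2-SVP and 78.7 kcal/mol at B3LYP-D3(BJ)/def2-SVP, a move by -0.1 kcal/mol. Eight of ten of the 125 steps of its class computed alike show a move between -1.5 kcal/mol and +0.1 kcal/mol, with a median of -0.6 kcal/mol: this step lies inside that span. Here the allowance outweighs the class's median move, -0.6 kcal/mol; what carries over to a next step computed alike is the barrier at B3LYP/def2-SVP plus the class's median, with an allowance of 0.9 kcal/mol, as an estimate of the barrier at B3LYP-D3(BJ)/def2-SVP: in the class itself that held for eight of ten or more of the steps. With nothing added this step's barriers at B3LYP/def2-SVP and at B3LYP-D3(BJ)/def2-SVP lie 0.1 kcal/mol apart; once the median is added the distance is 0.5 kcal/mol (the sum: 78.2 kcal/mol): within the allowance; for this one step adding the median widens the miss. This step belongs to the 125 steps counted.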